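Ring first: in `CC(=O)[N-:1]/[N+:5](C)=[N:9]/C.CO[C:8]#[C:4]C>>CO[C:8]1=[C:4](C)[N:9](C)[N:5](C)[N:1]1C(C)=O` the reacting atoms at the saddle point form a ring of five atoms, N1, N5, N9, C4 and C8.

Walk through the pieces of that ring. The first molecule, `C/[N:9]=[N+:5](\C)[N-:1]C(C)=O`, is a chain of three nitrogens. N1 carries the acetyl group and the formal negative charge. N5, in the middle, carries a methyl group and the formal positive charge. N9 carries a methyl group and is drawn double to N5. The second molecule, `C[C:4]#[C:8]OC`, has the triple bond C4-C8, with the methoxy group on C8 and a methyl group on C4.

The chain ends are N1 and N9, and the alkyne offers C4 and C8. Two bonds form, N9-C4 and N1-C8. N9-N5 drops to a single bond, and C4-C8 is drawn double in the product. That product, `COC1=C(C)N(C)N(C)N1C(C)=O`, is a five-membered ring holding all three nitrogens and both alkyne carbons, with every substituent still on its original atom. The step drawn here, read from left to right, is a 1,3-dipolar cycloaddition of an azimine to an alkyne.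

The saddle point and the minima on both sides were optimised at B3LYP-D3(BJ)/def2-SVP. Then PBE0-D3(BJ)/def2-TZVP and ωB97X-D/def2-TZVP enter as single points on those structures.

What is open? How high does the saddle point stand above the two separated molecules at the level of the optimisation? What does moving to each of the other two levels do to that barrier? And how far does the reaction energy differ from level to level?

Convention for these notes: what follows is electronic energy at B3LYP-D3(BJ)/def2-SVP in the gas phase, with each barrier counted from the separated molecules, wherever nothing else is named.

Shifts before absolute values. Starting with the first single-point level, with B3LYP-D3(BJ)/def2-SVP as the reference, PBE0-D3(BJ)/def2-TZVP//B3LYP-D3(BJ)/def2-SVP gives a barrier, counted from the separated molecules, that is 5.8 kcal/mol higher, in electronic energy in the gas phase. For the second one, with B3LYP-D3(BJ)/def2-SVP as the reference, ωB97X-D/def2-TZVP//B3LYP-D3(BJ)/def2-SVP gives a barrier, counted from the separated molecules, that is 9.5 kcal/mol higher, in electronic energy in the gas phase.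

Now the barriers themselves. Keeping the structures of the saddle point and of the minima on both sides as B3LYP-D3(BJ)/def2-SVP gave them, the barrier in electronic energy above the separated molecules in the gas phase is 5.1 kcal/mol at B3LYP-D3(BJ)/def2-SVP, 10.9 kcal/mol at PBE0-D3(BJ)/def2-TZVP and 14.6 kcal/mol at ωB97X-D/def2-TZVP.

The other end of the path is the closed ring, set against the two starting molecules. For that comparison the calculation arrives at a -72.2 kcal/mol reaction energy between the separate, relaxed molecules of the two sides, in electronic energy at B3LYP-D3(BJ)/def2-SVP in the gas phase. Next on my list comes a -71.1 kcal/mol reaction energy between the separate, relaxed molecules of the two sides, in electronic energy at PBE0-D3(BJ)/def2-TZVP//B3LYP-D3(BJ)/def2-SVP in the gas phase. The list closes with a -69.3 kcal/mol reaction energy between the separate, relaxed molecules of the two sides, in electronic energy at ωB97X-D/def2-TZVP//B3LYP-D3(BJ)/def2-SVP in the gas phase.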